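Question: for the step `C[C:6](=O)[NH:7]/[C:8](N)=[CH:5]\C>>[H]/[N:7]=[C:8](\N)[C@H:5](C)[C:6](C)=O`, what would somebody who sees only the structures say about the barrier, the two changing bonds and the place of the transition state, and what does the calculation say to each item?

The forecaster could see the two drawn structures, the list of bonds that change and the setting of the calculation. It could see no energy, no length and no bond order. The reactant is `C/[CH:5]=[C:8](/N)[NH:7][C:6](C)=O` and the product is `[H]/[N:7]=[C:8](\N)[C@H:5](C)[C:6](C)=O`, one molecule on each side. Read off the drawings, the acetyl carbon C6 is bonded to N7 in the reactant and to C5 in the product. C6-C5 forms and N7-C6 breaks. N7-C8 rises to a double bond, and C8-C5 drops to a single bond. The four atoms C5, C6, N7 and C8 make up the ring of the transition state.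

The forecaster reasoned that the two nitrogen atoms on C8 would push electron density onto C5. It thought of C6 as the electrophilic partner, so that the step would be like an attack of C5 on the acetyl carbon with loss of N7. The forecaster argued that a ring of four atoms would be costly to reach, that the amide stabilisation of the reactant would have to be given up, and that N7 would be a poor leaving group. These three reasons were what the forecaster thought would set the height of the barrier. The forecaster reasoned that making and breaking would be coupled through the one carbon C6, so it expected a central transition state. It expected C6-C5 to be partly made there, and it expected N7-C6 to be clearly stretched.

The RGD1 data set gives the saddle point and the energies: electronic energies at B3LYP-D3/TZVP in the gas phase, each side as the set optimised it. Ours, on the set's geometries, are the bond orders (Wiberg, IAO basis) and the IAO charges, at B3LYP-D3(BJ)/def2-SVP. The set assigned the saddle point to this reaction with a trained classifier, and it reports no path followed from it at a DFT level.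

At the saddle point the geometry comes to 2.00 Å for C6-C5 and 1.57 Å for N7-C6 at the transition state. The calculation gives a bond order of 0.48 for C6-C5 and a bond order of 0.76 for N7-C6. On how much of its change each bond has made: C6-C5 has made 49% of its change in bond order, and N7-C6 has made 34% of its change in bond order. On the two compared: at the transition state, N7-C6 is less advanced than C6-C5. As a mean, the two forming and breaking bonds have made 42% of their change in bond order on average at the transition state. For the two bonds that only change their order, the calculation gives a bond order of 1.43 for N7-C8 and a bond order of 1.13 for C8-C5. The charges come out as 0.40 e on C6, -0.33 e on N7 and -0.30 e on C5.

Now the energies. The calculation gives a barrier of 45.1 kcal/mol above the reactant. Between the two sides it gives a reaction energy of 1.0 kcal/mol. For the back reaction it gives a reverse barrier above the product that comes to 44.1 kcal/mol.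

The verdicts, item by item. On the place of the transition state: the blind forecast that the transition state would be central holds: the transition state is central. On the forming bond: the blind forecast of 2.05 Å for C6-C5 at the transition state is 0.05 Å longer than the calculated value and counts as a hit. On the breaking bond: the forecast of 1.85 Å for N7-C6 is 0.28 Å longer than the calculated value. On the energy: the blind forecast of 38.0 kcal/mol for the barrier lies 7.1 kcal/mol under the calculated value.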